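Student: In `FC(F)C[C:3]1(F)[N:8]=[N:5]1>>FC(F)C[C:3]F.[N:8]#[N:5]`, which bonds have to break, and what does this step cost?

Tutor: C3-N8 and C3-N5 are the two bonds that have to break, and no new bond has to be made. The step drawn here, read from left to right, is a loss of dinitrogen from a diazirine to a carbene. The reactant, `FC(F)C[C:3]1(F)[N:8]=[N:5]1`, is a three-membered ring of C3, N8 and N5, with a double bond drawn between N8 and N5. C3 is the ring carbon, and beyond its two ring bonds it bears a fluorine atom and a methylene carbon; that methylene carbon carries a difluoromethyl group. With C3-N8 and C3-N5 broken, the ring is open and the two nitrogen atoms make up `[N:8]#[N:5]`, where N8 and N5 are joined by a triple bond and each bears nothing else. The other product, `F[C:3]CC(F)F`, has C3 with two bonds, one to fluorine and one to the methylene carbon, and C3 is the carbene centre.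

In this class one molecule passes through the saddle point; level, geometries and harmonic frequencies: B3LYP-D3(BJ)/def2-SVP; an ideal gas, 298.15 K, 1 atm; barriers count from the reactant at its lowest located minimum. To the electronic barrier are added the changes in zero-point energy and thermal enthalpy and the entropy term, which is minus the temperature times the change in entropy. A barrier of 33.5 kcal/mol in free energy stands beside this step's electronic barrier of 35.7 kcal/mol: the correction is -2.2 kcal/mol. A lone molecule gives up neither its translation nor much of its rotation on the way up, so the entropy term stays small: -0.2 kcal/mol. Four in five of 106 counted steps of the class show a correction from -3.0 kcal/mol to -1.3 kcal/mol, median -2.3 kcal/mol; this step's correction lies inside that range. The rule to carry over: electronic barrier less 2.3 kcal/mol gives the barrier in free energy, within 1.0 kcal/mol for at least four in five counted steps. What the median correction gives here, 33.4 kcal/mol, misses the computed 33.5 kcal/mol by 0.1 kcal/mol: inside the margin.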